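Start with what sits at the reacting atoms in `C[N:6]=[C:9]=Nc1ccc(Cl)cc1.C[C:3](=[O:2])[OH:1]>>C[NH:6]/[C:9](=N/c1ccc(Cl)cc1)[O:2][C:3](C)=[O:1]`. The step drawn here, read from left to right, is an addition of a carboxylic acid to a carbodiimide over a ring of six, giving the O-acylisourea. On the left you have two molecules. The carbodiimide has a central carbon, C9, held by double bonds to two nitrogens. One of these nitrogens, N6, carries a methyl group; the other carries a phenyl ring with a chlorine para to that nitrogen. The second molecule is acetic acid. Its carbon C3 carries a methyl group, the doubly bonded oxygen O2 and the hydroxyl oxygen O1, and O1 holds the hydrogen H1.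

What do you have on the right? One molecule, the O-acylisourea, in which C9 has three neighbours: N6, O2 and the nitrogen of the chlorophenyl group, which it holds by a double bond. Which bonds are new? C9-O2 forms and joins the two molecules, and N6-H1 forms as well. Which bond is gone? O1-H1 breaks: H1 leaves O1 and passes to N6. What becomes of N6? N6-C9 drops to a single bond, and N6 now carries the methyl group, the former H1 and C9. And the two oxygens of the acid? O2-C3 drops to a single bond, which leaves O2 as the link between C3 and C9. C3-O1 rises to a double bond, and O1 ends with no hydrogen.

Each reaction energy is taken between the separate, relaxed molecules of the two sides; the comparison is of electronic energies in the gas phase; both levels are run on one set of geometries, from B3LYP-D3(BJ)/def2-SVP. This step's reaction energy is -21.4 kcal/mol at B3LYP-D3(BJ)/def2-SVP and -14.9 kcal/mol at B3LYP-D3(BJ)/def2-TZVP; the shift is +6.5 kcal/mol. Within the class, over 71 counted steps, the shift has a median of +6.5 kcal/mol, eight of ten from +6.1 kcal/mol to +7.3 kcal/mol; this step, one of those counted, lies inside that span. For a further step in this class, its reaction energy at B3LYP-D3(BJ)/def2-SVP plus 6.5 kcal/mol stands for the one at B3LYP-D3(BJ)/def2-TZVP; 0.8 kcal/mol is the margin, as far as that span reaches from the median; the margin is on the shift between the two levels alone, not on how accurate either level is. On this step -21.4 kcal/mol plus 6.5 kcal/mol gives -14.9 kcal/mol, which is the value computed at B3LYP-D3(BJ)/def2-TZVP to the tenth; if the 6.5 kcal/mol is left out, the gap comes to 6.5 kcal/mol.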